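`[H]/N=C(\C)[CH:9](C)[NH2:3].[H]/[N:8]=[N:4]/[H]`

Two bonds have to form, N8-H9 and N4-H3, and two have to break, C9-H9 and N3-H3. C9-N3 rises to a double bond, and N4-N8 drops to a single bond. Each hydrogen crosses to a different nitrogen: H9 travels from C9 to N8, and H3 travels from N3 to N4. The molecule `[H]/N=C(\C)C(C)N` gives up both of them to `[H]/N=N/[H]`, and the step ends with `[H]/N=C(C)/C(C)=N/[H]` beside `NN`. At the saddle point, the reacting atoms form a ring of six atoms.

A careful reader asks what stands behind any barrier for this step. What is held fixed? The saddle point and the minima on both sides were optimised at B3LYP-D3(BJ)/def2-SVP, and every other level here is a single point on those geometries. What is left open? How far does the barrier differ from one level to the next, how high is it at each level, and what reaction energy belongs to each?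

A common convention comes first: energies are given in electronic energy at B3LYP-D3(BJ)/def2-SVP in the gas phase, unless something else is named, and a barrier is counted from the separated molecules. Begin with the level that shares its basis set with the geometry's own: in electronic energy in the gas phase, the change from B3LYP-D3(BJ)/def2-SVP to B3LYP/def2-SVP//B3LYP-D3(BJ)/def2-SVP raises the barrier, counted from the separated molecules, by 5.1 kcal/mol. Next comes a level that differs in both functional and basis set: in electronic energy in the gas phase, the change from B3LYP-D3(BJ)/def2-SVP to M06-2X/def2-TZVP//B3LYP-D3(BJ)/def2-SVP raises the barrier, counted from the separated molecules, by 13.2 kcal/mol. The remaining level keeps that basis set and takes another functional: in electronic energy in the gas phase, the change from B3LYP-D3(BJ)/def2-SVP to ωB97M-V/def2-TZVP//B3LYP-D3(BJ)/def2-SVP raises the barrier, counted from the separated molecules, by 15.2 kcal/mol.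

A shift gives a difference, and a reader quoting this step needs a height. How high does the calculation place the saddle point at each level? The barrier in electronic energy above the separated molecules in the gas phase, always with the saddle point and the minima on both sides as optimised at B3LYP-D3(BJ)/def2-SVP, comes to 16.5 kcal/mol at B3LYP-D3(BJ)/def2-SVP, 21.6 kcal/mol at B3LYP/def2-SVP, 29.7 kcal/mol at M06-2X/def2-TZVP and 31.7 kcal/mol at ωB97M-V/def2-TZVP.

That leaves the two ends of the step. How do the products stand against the reactants at each level? At the geometry's own level, the calculation finds a reaction energy in electronic energy between the separate, relaxed molecules of the two sides at B3LYP-D3(BJ)/def2-SVP in the gas phase that comes to -6.5 kcal/mol. The next level brings a reaction energy in electronic energy between the separate, relaxed molecules of the two sides at B3LYP/def2-SVP//B3LYP-D3(BJ)/def2-SVP in the gas phase that comes to -7.3 kcal/mol. Then stands a reaction energy in electronic energy between the separate, relaxed molecules of the two sides at M06-2X/def2-TZVP//B3LYP-D3(BJ)/def2-SVP in the gas phase that comes to -7.1 kcal/mol. The final single point gives a reaction energy in electronic energy between the separate, relaxed molecules of the two sides at ωB97M-V/def2-TZVP//B3LYP-D3(BJ)/def2-SVP in the gas phase that comes to -6.3 kcal/mol.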